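Let us start with what the board shows. In the dienophile `N#C/[CH:6]=[CH:3]/Cl`, C6 carries the cyano group and C3 carries the chlorine. The diene `[CH2:7]=[CH:9][C:2](=[CH2:8])C` has a methyl group on C2, and in `[CH2:7]=[CH:9][C:2](=[CH2:8])C(F)(F)F` a trifluoromethyl group stands on that same atom. We draw two new bonds, C7-C3 and C8-C6. C7-C9, C2-C8 and C3-C6 drop to single bonds, and C9-C2 rises to a double bond. The reacting atoms form a ring of six atoms at the transition state, exo in both members. C2, the atom that bears the group, forms no new bond. C8, its neighbour, does.

What should one group do from there? The forecaster reasoned that the cyano group and the chlorine would pull electron density from the dienophile. A diene with a higher occupied orbital should then react faster. The methyl group was thought to raise that orbital slightly. The forecaster thought the trifluoromethyl group would lower it. That should widen the gap to the empty orbital of the dienophile. The forecaster expected the methyl member to have the lower barrier, and it put a figure on the gap.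

Unless something else is named, an energy here is an electronic energy at ωB97M-V/def2-TZVP on geometries from B3LYP-D3(BJ)/def2-SVP in the gas phase, and a barrier is counted from the separated molecules. The blind forecast that the methyl member would have the lower barrier does not hold: the barrier in electronic energy above the separated molecules at ωB97M-V/def2-TZVP//B3LYP-D3(BJ)/def2-SVP in the gas phase for the methyl member, 20.6 kcal/mol, is higher than that for the trifluoromethyl member, 19.2 kcal/mol. On the size of the gap, the blind forecast of 2.5 kcal/mol for the gap by which the methyl member would lie below the other, both barriers taken in electronic energy above the separated molecules at ωB97M-V/def2-TZVP//B3LYP-D3(BJ)/def2-SVP in the gas phase, came out 3.9 kcal/mol too large. Across the pair, the barrier in electronic energy above the separated molecules at ωB97M-V/def2-TZVP//B3LYP-D3(BJ)/def2-SVP in the gas phase of the trifluoromethyl member lies 1.4 kcal/mol below that of the methyl member.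

Now we go to the transition states, and we take the forming bond at C8, the neighbour of C2. C8-C6 at the transition state of the trifluoromethyl member, 2.33 Å, is shorter than that bond at the transition state of the methyl member, 2.38 Å. Then we cross the ring to the forming bond at C7. C7-C3 at the transition state of the trifluoromethyl member, 2.19 Å, is longer than that bond at the transition state of the methyl member, 2.14 Å. We can also read each member on its own. Inside the methyl member, C8-C6 at the transition state of the methyl member, 2.38 Å, is longer than C7-C3, 2.14 Å. Inside the trifluoromethyl member, C7-C3 at the transition state of the trifluoromethyl member, 2.19 Å, is shorter than C8-C6, 2.33 Å.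

Next we ask how far these bonds have come, and by bond order is meant the Wiberg bond order in the IAO basis, at B3LYP-D3(BJ)/def2-SVP. The two members are about the same in the share of its change in bond order that C7-C3 has made and the share of its change in bond order that C8-C6 has made, all at the transition state. As for the place of the saddle point on the path, the transition state is early in both members.

The step ends in the rings `CC1=CC[C@H](Cl)[C@@H](C#N)C1` and `N#C[C@@H]1CC(C(F)(F)F)=CC[C@H]1Cl`. The reaction energy in electronic energy between the separate, relaxed molecules of the two sides at ωB97M-V/def2-TZVP//B3LYP-D3(BJ)/def2-SVP in the gas phase for the trifluoromethyl member, -51.8 kcal/mol, is lower than that for the methyl member, -50.3 kcal/mol. We close with the two barriers once more, and the barrier in electronic energy above the separated molecules at B3LYP-D3(BJ)/def2-SVP in the gas phase for the trifluoromethyl member, 13.0 kcal/mol, is lower than that for the methyl member, 14.1 kcal/mol.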